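Bonds to make and break in `COC(=O)O[C@@H:3](C)[C:6](=O)[CH:9]=[N+:2]=[N-:4]>>COC(=O)O[C@@H:3](C)[CH:9]=[C:6]=O.[N:2]#[N:4]`, by label: C3-C9 forms, C3-C6 and C9-N2 break. The step drawn here, read from left to right, is a Wolff rearrangement.

One molecule on the left, a diazo ketone. Reading along the chain: a methyl carbonate group is attached through an oxygen to C3. C3 also carries a methyl group and one hydrogen, and it is a stereocentre. C3 is bonded to the carbonyl carbon C6, and C6 is bonded to C9. C9 is the diazo carbon: it bears one hydrogen and the nitrogen chain, with N2 as the inner atom, carrying the formal plus charge, and N4 as the terminal atom, carrying the formal minus charge. As drawn, C6-C9 is a single bond, C9-N2 is a double bond and N2-N4 is a double bond. C3 and C9 are not bonded on this side; C6 stands between them.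

Two bonds break and one forms, and two more bonds differ in order between the sides. C6-C9 rises to a double bond. N2-N4 is drawn double on the left and triple on the right, where N2 and N4 make up dinitrogen, a separate neutral molecule. What is new in the organic product is a ketene: C6 now bears just its oxygen and C9, and C9 bears its hydrogen and C3 in place of N2. C3 has C9 where C6 stood, with the same drawn configuration. The methyl carbonate group is drawn unchanged on both sides.

Geometries from B3LYP-D3(BJ)/def2-SVP; on them electronic energies in the gas phase, barriers from the reactant at its lowest located minimum. -0.6 kcal/mol: by so much this step's barrier moves from B3LYP/def2-SVP, 45.3 kcal/mol, to B3LYP-D3(BJ)/def2-SVP, 44.7 kcal/mol. For that change the class's median is 0.0 kcal/mol over 101 steps computed alike; eight of ten lie between -0.7 kcal/mol and +0.8 kcal/mol; this step lies inside that span. The class's median move, 0.0 kcal/mol, is small: what counts on a next step of this class computed alike is the allowance: the barrier at B3LYP/def2-SVP with the median added came within 0.8 kcal/mol of the barrier at B3LYP-D3(BJ)/def2-SVP in eight of ten or more of these steps. For this step the sum is 45.3 kcal/mol and the barrier at B3LYP-D3(BJ)/def2-SVP 44.7 kcal/mol: 0.6 kcal/mol apart, within the allowance; taken as it is, the barrier at B3LYP/def2-SVP misses that at B3LYP-D3(BJ)/def2-SVP by 0.6 kcal/mol; this step is itself among the 101 steps counted. On the same geometries the more reliable ωB97M-V/def2-TZVP gives this step a barrier of 36.2 kcal/mol.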